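`CN[C:7](C)([N:2]=[CH2:1])[CH:9]=O`

The bonds of this step change in a ring of four reacting atoms at the saddle point, C1, N2, C7 and C9, and the reaction as drawn is `CN[C:7](C)([N:2]=[CH2:1])[CH:9]=O>>CN/[C:7](C)=[N:2]/[CH2:1][CH:9]=O`. What changes in this step is this: a carbon-carbon bond forms, a carbon-carbon bond breaks, a carbon-nitrogen single bond becomes a double bond and a carbon-nitrogen double bond becomes a single bond; the class of this step holds steps that start from one molecule, taken from two public data sets and computed anew, that share one pattern of such changes with it. Membership goes by the changing bonds and by which of them share an atom, not by what else the molecule bears; the largest member has 10 non-hydrogen atoms. The reactant is an open-chain, uncharged molecule built around C7, a carbon with four non-hydrogen neighbours. C7 bears a methyl group and a methylamino group, whose nitrogen carries one hydrogen and one methyl group. Its third neighbour is N2, the nitrogen of an imine, which carries no hydrogen and is joined by a double bond to C1. C1 is a methylene end with two hydrogens and no other neighbour. The fourth neighbour of C7 is C9, the carbon of a formyl group, with one hydrogen and a double bond to oxygen. In the reactant, C1 and C9 are linked only through N2 and C7. In the step, C7-C9 breaks and C1-C9 forms as a new bond. C1-N2 drops to a single bond, and C7-N2 rises to a double bond. The product is an amidine: C7 now bears the double bond to N2 beside its methyl and methylamino groups, and C1, with its two hydrogens, links N2 to the formyl group through the new C1-C9 bond. B3LYP-D3(BJ)/def2-SVP for energies, geometries and harmonic frequencies alike, an ideal gas at 298.15 K and 1 atm; in this class one molecule passes through the saddle point, and barriers count from the minimum at the reactant end of the path. To reach a free energy of activation the electronic barrier is corrected for zero-point energy, for thermal enthalpy and, through minus the temperature times its change, for entropy. In electronic energy the barrier is 60.0 kcal/mol, in free energy 57.6 kcal/mol: this step's correction comes to -2.4 kcal/mol. By itself the entropy term is -0.2 kcal/mol: on one molecule's way to the saddle point, translation and nearly all rotation stay as they were. Counted over 139 of the class's steps, the correction has a median of -2.2 kcal/mol; the middle four fifths reach from -4.0 kcal/mol to -0.6 kcal/mol; the step told here lies inside that range. A margin of 1.8 kcal/mol around the electronic barrier less 2.2 kcal/mol took in at least four in five of these steps: keep it for a further step. Here: 57.8 kcal/mol with the median correction, 57.6 kcal/mol by the calculation: 0.2 kcal/mol apart, inside the margin.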